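`CC(C)/[CH:1]=[S+:7]/[O-:9].CS(=O)(=O)/[CH:4]=[CH:3]/C`

The ring of reacting atoms at the saddle point has five atoms, C1, C3, C4, O9 and S7, and the reaction as drawn is `CC(C)/[CH:1]=[S+:7]/[O-:9].CS(=O)(=O)/[CH:4]=[CH:3]/C>>CC(C)[C@H:1]1[S:7][O:9][C@H:4](S(C)(=O)=O)[C@H:3]1C`. As drawn, from left to right, this step is a 1,3-dipolar cycloaddition of a sulfine (a thiocarbonyl oxide) to an alkene. What can be read off the structures alone? C1 carries the isopropyl group, C3 a methyl group and C4 the methylsulfonyl group. C1-C3 and O9-C4 are the new bonds. C3-C4 drops to a single bond, and C1-S7 drops to a single bond. The transition state is exo.

The saddle point and the minima on both sides were optimised at B3LYP-D3(BJ)/def2-SVP, and every other level here is a single point on those structures. Before any barrier is taken at its word, two things have to be known. How high is the barrier at the level of the geometry? And what does each of the other levels give for this one saddle point?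

Unless something else is named, an energy here is an electronic energy at B3LYP-D3(BJ)/def2-SVP in the gas phase, and a barrier is counted from the separated molecules. For this step, the calculation gives a barrier of 3.3 kcal/mol in electronic energy above the separated molecules at B3LYP-D3(BJ)/def2-SVP in the gas phase. Keeping the basis set and changing the level, a single point brings a barrier of 3.1 kcal/mol in electronic energy above the separated molecules at PBE0-D3(BJ)/def2-SVP//B3LYP-D3(BJ)/def2-SVP in the gas phase. With a new basis set comes a barrier of 9.2 kcal/mol in electronic energy above the separated molecules at M06-2X/6-311+G(d,p)//B3LYP-D3(BJ)/def2-SVP in the gas phase. Another level on that basis set yields a barrier of 13.0 kcal/mol in electronic energy above the separated molecules at ωB97X-D/6-311+G(d,p)//B3LYP-D3(BJ)/def2-SVP in the gas phase. The last basis set remains to be asked about, and the computed figure there is a barrier of 21.3 kcal/mol in electronic energy above the separated molecules at ωB97X-D/def2-TZVP//B3LYP-D3(BJ)/def2-SVP in the gas phase.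

What about the two ends of the step, the separated reactants and the finished ring? The starting figure is a -48.2 kcal/mol reaction energy in electronic energy between the separate, relaxed molecules of the two sides at B3LYP-D3(BJ)/def2-SVP in the gas phase. The first single point brings a -54.2 kcal/mol reaction energy in electronic energy between the separate, relaxed molecules of the two sides at PBE0-D3(BJ)/def2-SVP//B3LYP-D3(BJ)/def2-SVP in the gas phase. Next stands a -49.3 kcal/mol reaction energy in electronic energy between the separate, relaxed molecules of the two sides at M06-2X/6-311+G(d,p)//B3LYP-D3(BJ)/def2-SVP in the gas phase. The third single point comes to a -44.1 kcal/mol reaction energy in electronic energy between the separate, relaxed molecules of the two sides at ωB97X-D/6-311+G(d,p)//B3LYP-D3(BJ)/def2-SVP in the gas phase. The fourth gives a -31.0 kcal/mol reaction energy in electronic energy between the separate, relaxed molecules of the two sides at ωB97X-D/def2-TZVP//B3LYP-D3(BJ)/def2-SVP in the gas phase.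

One question is left: how far does each barrier stand from the one at the level of the geometry? Taking the levels in the same order, in electronic energy in the gas phase, the change from B3LYP-D3(BJ)/def2-SVP to PBE0-D3(BJ)/def2-SVP//B3LYP-D3(BJ)/def2-SVP moves the barrier, counted from the separated molecules, by 0.3 kcal/mol, which counts as about the same. For the next level, in electronic energy in the gas phase, the change from B3LYP-D3(BJ)/def2-SVP to M06-2X/6-311+G(d,p)//B3LYP-D3(BJ)/def2-SVP raises the barrier, counted from the separated molecules, by 5.9 kcal/mol. The third single point is the next to ask about: in electronic energy in the gas phase, the change from B3LYP-D3(BJ)/def2-SVP to ωB97X-D/6-311+G(d,p)//B3LYP-D3(BJ)/def2-SVP raises the barrier, counted from the separated molecules, by 9.6 kcal/mol. Finally, in electronic energy in the gas phase, the change from B3LYP-D3(BJ)/def2-SVP to ωB97X-D/def2-TZVP//B3LYP-D3(BJ)/def2-SVP raises the barrier, counted from the separated molecules, by 18.0 kcal/mol.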